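The forecaster thought at once of an ene-type reaction, with one molecule giving up a hydrogen and the alkyne taking it. I want to walk that reasoning through and then set the calculation against it.

The structures come before anything else. I write the reaction with its labels: `C=[C:9]=[N:6][CH2:4]C.N[C:1]#[CH:2]>>C=[C:9]([C:1](N)=[CH2:2])/[N:6]=[CH:4]\C`. To fix the names, partner A is `C=[C:9]=[N:6][CH2:4]C`, which bears C4, H4, N6 and C9, and partner B is `[CH:2]#[C:1]N`, which bears C1 and C2. Now I read off the changes as drawn. C9-C1 forms. C2-H4 forms. C4-H4 breaks. H4 leaves C4 and ends on C2, the terminal carbon of the alkyne. C1 carries the amino group. C4 carries a methyl group and is bonded to N6. The reacting atoms C9, N6, C4, H4, C2 and C1 close a ring of six atoms at the transition state.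

Now the forecast. The forecaster reasoned that the amino group on C1 pushes density toward C2, so that C2 should be the natural acceptor of the migrating hydrogen. It thought that the nitrogen next to C4 activates the hydrogen there. The methyl group on C4 was expected to steady the positive character developing at that carbon. From this the forecaster pictured a hydrogen caught roughly midway in its flight. It expected C4-H4 to be stretched noticeably, and it expected C2-H4 to be still somewhat long. The hydrogen should sit a little closer to its origin than to its destination, in the forecaster's view.

On the energy, the forecaster argued that a strong bond from carbon to hydrogen must be broken and that six atoms must be organised. That should cost something. It reasoned also that the cumulene and the amino-substituted alkyne would both ease the climb relative to a plain alkene with a plain alkyne. As to the place of the transition state along the path, the forecaster guessed central.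

That is the forecast. I move on to the geometry of the saddle point. I start with the hydrogen, on the side it leaves. The path begins with C4-H4 at 1.10 Å at the reactant end of the path. The optimised saddle point has C4-H4 at 1.23 Å at the transition state. The forecast of 1.32 Å for C4-H4 was 0.09 Å too long, which counts as a hit.

Next the side where the hydrogen arrives. Here I find C2-H4 at 1.49 Å, and the path ends with C2-H4 at 1.09 Å at the product end of the path. On this second distance, the blind forecast of 1.45 Å for C2-H4 at the transition state was 0.04 Å too short, which counts as a hit.

The carbon-carbon contact is left. The computed structure shows C9-C1 at 2.20 Å.

Lengths are one measure. How far has each bond come in terms of bond order? One convention needs stating: charges are IAO charges and bond orders are Wiberg bond orders in the IAO basis, at B3LYP-D3(BJ)/def2-SVP. I take the bonds one at a time. For the breaking bond, C4-H4 has covered 34% of the way to its product bond order at the transition state. For the new bond to hydrogen, C2-H4 has covered 32% of the way to its product bond order. For the bond between the two molecules, C9-C1 has covered 31% of the way to its product bond order. I note as well that the three forming and breaking bonds have made 32% of their change in bond order on average. Concerning where the saddle point lies, the blind forecast that the transition state would be central does not hold: this is an early transition state.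

How high is the climb? Before I write an energy down I fix its terms: energies are given in electronic energy at ωB97M-V/def2-TZVP//B3LYP-D3(BJ)/def2-SVP in the gas phase, unless something else is named, and a barrier is counted from the separated molecules. The calculation gives a barrier of 31.5 kcal/mol in electronic energy above the separated molecules at ωB97M-V/def2-TZVP//B3LYP-D3(BJ)/def2-SVP in the gas phase. Set against that number, the blind forecast of 31.0 kcal/mol for the barrier in electronic energy above the separated molecules at ωB97M-V/def2-TZVP//B3LYP-D3(BJ)/def2-SVP in the gas phase was 0.5 kcal/mol too low, which counts as a hit.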